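`C[CH2:6][OH:8].C/[N:4]=[CH:7]/C1OCCO1>>C[CH:6]=[O:8].C[NH:4][CH2:7]C1OCCO1`

`C[CH2:6][OH:8].C/[N:4]=[CH:7]/c1cccnc1>>C[CH:6]=[O:8].C[NH:4][CH2:7]c1cccnc1`

The two reactions shown share their class: either one, taken from left to right as drawn, is an uncatalysed transfer of two hydrogens from an alcohol to an imine.

One group separates the two reactions. On C7, the 1,3-dioxolan-2-yl member carries a five-membered ring with two oxygens, both bonded to the ring carbon attached to C7; the 3-pyridyl member carries a six-membered ring with one nitrogen, separated from the ring carbon attached to C7 by one further ring carbon. The left-hand side of each member holds ethanol and an imine, in which N4 bears a methyl group and is double-bonded to C7. The right-hand side holds acetaldehyde and a secondary amine. The drawn changes are the same in both members: H6-C7 and H8-N4 form, while H6-C6 and O8-H8 break. C6-O8 rises to a double bond, and C7-N4 drops to a single bond. The changed group stands on C7 on both sides, so it is attached directly to an atom whose bonds change. None of its own atoms has a bond that forms or breaks. C6 and O8 belong to the other molecule on each side, apart from the group.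

Lower means more negative or less positive, and a lower member is named only where the two differ by more than 1.0 kcal/mol; either member's reaction energy is a difference between the separate, relaxed molecules of the two sides: right-hand side less left-hand side; reactants and products keep their gas-phase structures, and the solvent model is applied to these in a single-point calculation; neither the kind of energy nor the level changes: each number is an electronic reaction energy at B3LYP-D3(BJ)/def2-SVP.

Taken in the gas phase, the reaction energy is -10.5 kcal/mol in the 1,3-dioxolan-2-yl member's case and -2.7 kcal/mol in the 3-pyridyl member's; the difference comes to 7.8 kcal/mol, and the lower value belongs to the 1,3-dioxolan-2-yl member.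

The 1,3-dioxolan-2-yl member has a reaction energy of -9.6 kcal/mol in a conductor-like polarizable continuum model of acetonitrile, the 3-pyridyl member one of -2.8 kcal/mol; the 1,3-dioxolan-2-yl member's reaction energy is the lower of the two, by 6.8 kcal/mol.

On paper, the 3-pyridyl member's reaction forwards and the 1,3-dioxolan-2-yl member's backwards add up to an exchange, whose energy is the 3-pyridyl member's reaction energy less the 1,3-dioxolan-2-yl member's.

The shifts from the gas phase to the conductor-like model of acetonitrile are +0.9 kcal/mol (the 1,3-dioxolan-2-yl member) and -0.1 kcal/mol (the 3-pyridyl member); with its sign, the difference is +7.8 kcal/mol before and +6.8 kcal/mol after the change, 1.0 kcal/mol apart.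

For this class the count runs over 133 pairs, which draw on 123 reactions: 0.5 kcal/mol is the median size of a difference's change, 0.6 kcal/mol that of a reaction energy's shift; in eight pairs out of ten the change is 1.0 kcal/mol or less; for the 91 pairs that can be ranked in the gas phase, the ranking in the conductor-like model of acetonitrile is the same in 89, reversed in none and too close to call in 2; this pair is part of that count.

Looking ahead to the next pair of this class, no correction is applied: the difference in the gas phase is taken over in the conductor-like model of acetonitrile, and eight times out of ten that misses by 1.0 kcal/mol or less; of the 91 ranked pairs the ranking survives in 89; one reaction energy alone shifts by 0.6 kcal/mol in the median, more than the 0.5 kcal/mol of a difference but short of double; the accuracy of the continuum model is not what these counts test.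

The rule, applied to this pair, misses by 1.0 kcal/mol, within the 1.0 kcal/mol allowed; the ranking is the same both times: the 1,3-dioxolan-2-yl member lies lower in the gas phase and in the conductor-like model of acetonitrile.

How often such an estimate holds was counted on some computed cases of the class; for further cases it may hold less often.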